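How does this ring open, and what does the opening cost?

Let's take it slowly and start from the drawing: `N#C[C:6]1(C#N)[CH2:1][N:4]1c1ccc(C(F)F)cc1>>N#C[C-:6](C#N)[N+:4](c1ccc(C(F)F)cc1)=[CH2:1]`. On the left stands a three-membered ring made of one nitrogen and two carbons. Look at what each ring atom carries. C6 bears two cyano groups, and C1 is a methylene with nothing but its two hydrogens. N4 bears a benzene ring, and that ring has a difluoromethyl group at the para position. On the right the ring has gone. C6 now has a formal negative charge, N4 has a formal positive charge, and a double bond is drawn from N4 to C1.

As drawn, from left to right, this step is a ring opening of an aziridine to an azomethine ylide.

Now list what has to change. C6-C1 breaks, and N4-C1 rises to a double bond. That gives us several open questions. How long is the breaking bond at the saddle point? How far has each bond come there? Does negative charge reach C6 by that point? How high is the climb, and where does the step end?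

Take the length. The optimised structures have C6-C1 at 1.52 Å at the reactant end of the path, then C6-C1 at 2.01 Å at the transition state, and the saddle point itself has a single imaginary frequency of 465i cm-1.

By bond order is meant the Wiberg bond order in the IAO basis, by charge the IAO charge, at B3LYP-D3(BJ)/def2-SVP.

How far has each bond come, then? At the saddle point the calculation finds a bond order of 0.51 for C6-C1 at the transition state and a bond order of 1.23 for N4-C1. Put as progress, C6-C1 has covered 58% of the way to its product bond order. Where between reactant and product does the saddle point lie, and is there any intermediate on the way? The transition state is central, and the path has a single stage.

Next, the charge drawn on C6 in the product: how much of it has arrived? That atom carries 0.05 e on C6 at the reactant end of the path, then -0.04 e on C6 at the transition state.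

Now for the energy. The level is ωB97M-V/def2-TZVP//B3LYP-D3(BJ)/def2-SVP in the gas phase and the energies are given in electronic energy, unless something else is named; a barrier is counted from the reactant at its lowest located minimum. The climb comes out as a barrier in electronic energy above the reactant at its lowest located minimum at ωB97M-V/def2-TZVP//B3LYP-D3(BJ)/def2-SVP in the gas phase that comes to 32.9 kcal/mol. What does a continuum of acetonitrile do to it? Going from the gas phase to the SMD (solvation model based on density) continuum model of acetonitrile at B3LYP-D3(BJ)/def2-SVP, in electronic energy, lowers the barrier, counted from the reactant at its lowest located minimum, by 2.0 kcal/mol. And where does the step end? The two sides are separated by a 7.2 kcal/mol reaction energy in electronic energy between the separate, relaxed molecules of the two sides at ωB97M-V/def2-TZVP//B3LYP-D3(BJ)/def2-SVP in the gas phase.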